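What has to be known, before any energy, is what sits on the atoms that react. The reaction as drawn is `CC(=O)c1cccc([C:2]#[N+:9][S-:7])c1.Br[C:1]#[CH:5]>>CC(=O)c1cccc(-[c:2]2[n:9][s:7][cH:5][c:1]2Br)c1`. On the left, C2 carries a benzene ring, and that ring bears an acetyl group in the meta position to C2. C2 is bonded to N9, and N9 to S7, with a formal positive charge on N9 and a formal negative charge on S7. In the second molecule, C1 carries the bromine and C5 carries a hydrogen. On the right, each of these groups stays on its atom. Two bonds must form: C2-C1 is a new bond, and S7-C5 is a new bond. C2-N9 and C1-C5, drawn as triple bonds on the left, are ring bonds on the right. The product holds a five-membered ring.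

The step drawn here, read from left to right, is a 1,3-dipolar cycloaddition of a nitrile sulfide to an alkyne.

Any barrier for this step is a barrier at some level, and a sceptic asks at once which one. The saddle point and the minima on both sides were optimised at B3LYP-D3(BJ)/def2-SVP, and every other level here is a single point on those geometries. The level is B3LYP-D3(BJ)/def2-SVP in the gas phase and the energies are given in electronic energy, unless something else is named; a barrier is counted from the separated molecules. Three questions are open. How high is the barrier at the level of the geometry? What do B3LYP/def2-SVP and B3LYP-D3(BJ)/def2-TZVP give? And how large is each shift?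

The first answer is a 6.9 kcal/mol barrier in electronic energy above the separated molecules at B3LYP-D3(BJ)/def2-SVP in the gas phase. Between the two sides of the step the calculation has a -84.3 kcal/mol reaction energy in electronic energy between the separate, relaxed molecules of the two sides at B3LYP-D3(BJ)/def2-SVP in the gas phase.

Now the second level, with the basis set kept. What does the barrier come to there? The calculation arrives at a 15.6 kcal/mol barrier in electronic energy above the separated molecules at B3LYP/def2-SVP//B3LYP-D3(BJ)/def2-SVP in the gas phase. The two sides of the step stand at a -75.3 kcal/mol reaction energy in electronic energy between the separate, relaxed molecules of the two sides at B3LYP/def2-SVP//B3LYP-D3(BJ)/def2-SVP in the gas phase. What is the shift, in sign and in size? Set against B3LYP-D3(BJ)/def2-SVP, B3LYP/def2-SVP//B3LYP-D3(BJ)/def2-SVP raises the barrier, counted from the separated molecules, by 8.7 kcal/mol, both in electronic energy in the gas phase.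

That leaves the basis set. What does the third level give for the same step? Its barrier is an 8.9 kcal/mol barrier in electronic energy above the separated molecules at B3LYP-D3(BJ)/def2-TZVP//B3LYP-D3(BJ)/def2-SVP in the gas phase. For the two sides of the step it has a -82.4 kcal/mol reaction energy in electronic energy between the separate, relaxed molecules of the two sides at B3LYP-D3(BJ)/def2-TZVP//B3LYP-D3(BJ)/def2-SVP in the gas phase. One check remains, the shift for this level. Set against B3LYP-D3(BJ)/def2-SVP, B3LYP-D3(BJ)/def2-TZVP//B3LYP-D3(BJ)/def2-SVP raises the barrier, counted from the separated molecules, by 2.0 kcal/mol, both in electronic energy in the gas phase. Outside that comparison, ωB97M-V/def2-TZVP, which benchmarks usually find more accurate, gives this step a barrier of 10.7 kcal/mol and a reaction energy of -91.3 kcal/mol on the same geometries.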